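`CN(C[O:8][CH:3]=O)[CH:2]=[O:4]`

The ring in which the bonds change is made of four atoms at the saddle point, C2, O4, C3 and O8, in the reaction `CN(C[O:8][CH:3]=O)[CH:2]=[O:4]>>CN1C[O:8][CH:2]1[O:4][CH:3]=O`. Two carbon-oxygen bonds form, a carbon-oxygen bond breaks and a carbon-oxygen double bond becomes a single bond: this pattern the step shares with the other members of its class, steps that start from one molecule, all from two public data sets, all recomputed at one level. Of a structure only the changing bonds, and which of them have an atom in common, decide on membership; 10 non-hydrogen atoms is the largest member's size. The reactant is one open-chain molecule built on a single nitrogen. That nitrogen carries a methyl group, a methylene group and the formyl carbon C2. C2 has one hydrogen and a double bond to O4, and this end of the molecule is an amide. The methylene group is joined to O8, and O8 is joined to C3, a second formyl carbon with one hydrogen and its own doubly bonded oxygen. This end of the molecule is an ester. In the step, C3-O8 breaks and C3-O4 forms, handing the formyl group on C3 from O8 to O4. C2-O8 forms as well, and C2-O4 drops to a single bond. The product has a new four-membered ring made of the nitrogen, the methylene carbon, O8 and C2. C2 now bears its hydrogen, the nitrogen, O8 and O4, and O4 ties it to the formyl group on C3 as a formate ester. Measured from the minimum at the reactant end of the path, the two barriers share one level, B3LYP-D3(BJ)/def2-SVP in the gas phase, which also gave geometries and harmonic frequencies; in this class one molecule passes through the saddle point. A barrier with zero-point energy is the electronic barrier plus the change in the energy that vibrations retain at absolute zero. A correction of -1.5 kcal/mol leads from this step's barrier of 75.7 kcal/mol in electronic energy to 74.2 kcal/mol with zero-point energy. -1.8 kcal/mol is the median correction over 65 of the class's steps, and -3.2 kcal/mol to -1.1 kcal/mol holds four in five of them; the step told here lies inside that range. To estimate a further step of this class, take 1.8 kcal/mol off its electronic barrier and expect to be within 1.4 kcal/mol, as for at least four in five counted steps. Tried on this step: 75.7 kcal/mol with 1.8 kcal/mol taken off comes to 73.9 kcal/mol; the calculation gives 74.2 kcal/mol: 0.3 kcal/mol off, inside the margin.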